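Drawn with its labels, the step is `N#CC/C=[C:2]1/[CH2:6][C:3](=O)[O:1]1>>N#CCC=[C:2]=[CH2:6].O=[C:3]=[O:1]`. As drawn, from left to right, this step is a loss of carbon dioxide from a 4-alkylidene beta-lactone to an allene. The reactant `N#CC/C=[C:2]1/[CH2:6][C:3](=O)[O:1]1` holds a four-membered ring of one oxygen and three carbons. Within it, C2 is bonded to O1 and C6 and carries an exocyclic double bond to a carbon that bears one hydrogen and a methylene group with the cyano group on it. C6 is a ring methylene bonded to C2 and C3. C3 is the lactone carbonyl carbon, bonded to O1 and doubly bonded to an oxygen outside the ring. Two bonds break: C6-C3 and O1-C2. C6-C2 rises to a double bond, which gives the allene `[CH2:6]=[C:2]=CCC#N`, where C2 now bears two double bonds and C6 is the methylene end. C3-O1 rises to a double bond, and C3 now bears two doubly bonded oxygens in `O=C=O`. One level throughout, B3LYP-D3(BJ)/def2-SVP, gas phase, geometries and harmonic frequencies included; in this class one molecule passes through the saddle point; each barrier is taken from the reactant at its lowest located minimum. At absolute zero the vibrations still hold energy, the zero-point energy; its change up to the saddle point corrects the electronic barrier. A correction of -3.2 kcal/mol leads from this step's barrier of 47.6 kcal/mol in electronic energy to 44.4 kcal/mol with zero-point energy. Four in five of 60 counted steps of the class show a correction from -3.3 kcal/mol to -2.7 kcal/mol, median -3.0 kcal/mol; this step's correction lies inside that range. The rule to carry over: electronic barrier less 3.0 kcal/mol gives the barrier with zero-point energy, within 0.3 kcal/mol for at least four in five counted steps. For this step the median correction gives 44.6 kcal/mol, the computed barrier 44.4 kcal/mol: a gap of 0.2 kcal/mol, inside the margin.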